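Notes to self on this step, so I can rebuild it later: `CC[C:8](C)=[N+:9]=[N-:4].COC(=O)CC[C:1]#[CH:3]>>CC[C@@:8]1(C)[N:9]=[N:4][C:1](CCC(=O)OC)=[CH:3]1`.

On seeing the two structures, the forecaster reasoned that the alkyne was unactivated and that the diazo compound was only modestly nucleophilic.

Before going on, I'll read the drawing. In the left-hand molecule C8 carries a methyl and an ethyl group and is doubly bonded to N9, which is doubly bonded to the terminal N4. In the right-hand molecule C1 and C3 share the triple bond. C3 is the terminal carbon with its hydrogen, and C1 carries a chain of two methylene groups that ends in a methyl ester. Two bonds form, C8-C3 and N4-C1. The product is a ring of five atoms with a nitrogen-nitrogen double bond and a carbon-carbon double bond, and C8 is its saturated carbon.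

The step drawn here, read from left to right, is a 1,3-dipolar cycloaddition of a diazo compound to an alkyne.

Partner A is `CC[C:8](C)=[N+:9]=[N-:4]`, which bears N4, C8 and N9, and partner B is `[CH:3]#[C:1]CCC(=O)OC`, which bears C1 and C3.

Back to the forecast. The forecaster reasoned that the two alkyl groups would make C8 the nucleophilic end of partner A. It thought nitrogen the weaker nucleophilic terminus, and it expected C1 to be held back by the alkyl chain it carries. The forecaster concluded that N4-C1 would be clearly longer than C8-C3 at the transition state. The forecaster expected both forming bonds to be still long there, because two pi bonds would be traded for two sigma bonds in a strongly exothermic step. That would make the transition state early. On the barrier, the forecaster assumed that the ester group would have little electronic effect at a distance of two methylenes. The forecaster argued that the unactivated alkyne and the weak nucleophile would set the electronic barrier. It expected a further cost in free energy from bringing two molecules together and freezing rotors.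

Now the calculation, beginning with the saddle point, which has a single imaginary frequency of 447i cm-1. Along the path the bonds change in one stage.

Take the carbon-carbon contact. The optimised structure has C8-C3 at 2.22 Å at the transition state, and the forecast of 2.22 Å for C8-C3 turned out exactly right, which counts as a hit. For the nitrogen-carbon contact the geometry shows N4-C1 at 2.40 Å, and the forecast of 2.55 Å for N4-C1 turned out 0.15 Å too long, which counts as a hit. The finished ring has C8-C3 at 1.50 Å at the product end of the path and N4-C1 at 1.44 Å. On the motion over the saddle, C8-C3 makes up 61% of the stretching of the two forming bonds in the imaginary mode, and N4-C1 makes up 39% of the stretching of the two forming bonds in the imaginary mode.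

Next, how far the bonding has come. By bond order is meant the Wiberg bond order in the IAO basis, by charge the IAO charge, at B3LYP-D3(BJ)/def2-SVP. The bond order of C8-C3 at the transition state, 0.29, is larger than that of N4-C1, 0.22. Inside the two partners the structure has a bond order of 1.29 for C8-N9 at the transition state, a bond order of 2.58 for C3-C1 and a bond order of 2.26 for N9-N4. C8-C3 has made 29% of its change in bond order, and N4-C1 has made 21% of its change in bond order. The two forming bonds have made 25% of their change in bond order on average, and the calculation adds a synchronicity of 0.83 at the transition state. The blind forecast that the transition state would be early holds: this is an early transition state.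

Energies come last. What follows is free energy (low modes after Grimme, 1 M) at ωB97M-V/def2-TZVP on geometries from B3LYP-D3(BJ)/def2-SVP in the gas phase, with each barrier counted from the separated molecules, wherever nothing else is named. For the frontier orbitals of the separate partners, the gap from the HOMO of partner A to the LUMO of partner B at B3LYP-D3(BJ)/def2-SVP, 5.4 eV, is smaller than the gap from the HOMO of partner B to the LUMO of partner A at B3LYP-D3(BJ)/def2-SVP, 6.3 eV. Then the cost of reshaping the two molecules: the electronic distortion energy of partner A at B3LYP-D3(BJ)/def2-SVP in the gas phase, 15.3 kcal/mol, is larger than that of partner B, 10.6 kcal/mol. Contact between the reshaped partners brings an electronic interaction energy of -19.3 kcal/mol between the two distorted partners at the transition state at B3LYP-D3(BJ)/def2-SVP in the gas phase. The 15.3 kcal/mol of electronic energy to distort partner A, the 10.6 kcal/mol of electronic energy to distort partner B and the electronic interaction energy of -19.3 kcal/mol between them add up to the barrier of 6.6 kcal/mol in electronic energy above the separated molecules at B3LYP-D3(BJ)/def2-SVP in the gas phase.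

The number to remember for this step is a barrier of 25.3 kcal/mol in free energy (low modes after Grimme, 1 M) above the separated molecules at ωB97M-V/def2-TZVP//B3LYP-D3(BJ)/def2-SVP in the gas phase, and the blind forecast of 27.0 kcal/mol for the barrier in free energy (low modes after Grimme, 1 M) above the separated molecules at ωB97M-V/def2-TZVP//B3LYP-D3(BJ)/def2-SVP in the gas phase turned out 1.7 kcal/mol too high, which counts as a hit.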